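`N#C[C:1]1(C#N)[CH2:4][N:3]1c1ccc(C(F)(F)F)cc1>>N#C[C-:1](C#N)[N+:3](c1ccc(C(F)(F)F)cc1)=[CH2:4]`

`N#C[C:1]1(C#N)[CH2:4][N:3]1c1c(F)c(F)c(F)c(F)c1F>>N#C[C-:1](C#N)[N+:3](c1c(F)c(F)c(F)c(F)c1F)=[CH2:4]`

Each of the two reactions drawn here, read from left to right, is a ring opening of an aziridine to an azomethine ylide.

What stays the same in the 4-(trifluoromethyl)phenyl member and the pentafluorophenyl member is the aziridine core, a three-membered ring of two carbons and one nitrogen. Within that ring, C1 carries two cyano groups, C4 is a methylene carbon with two hydrogens, and N3 is the ring nitrogen. In both reactions C1-C4, the carbon-carbon bond of the ring, breaks. No bond forms between atoms that were previously apart. N3-C4 rises to a double bond. The nitrogen stays bonded to both carbons, and the ring opens to a chain with N3 between C1 and C4. Each product is an azomethine ylide, neutral overall: N3 carries a formal positive charge, C1 carries a formal negative charge and keeps both cyano groups, and C4 is a methylene end. The one group that differs is the aryl group on N3. In the 4-(trifluoromethyl)phenyl member it is a benzene ring with a trifluoromethyl group para to the carbon bonded to N3. In the pentafluorophenyl member it is a benzene ring with a fluorine on each of the five other ring carbons. This group is bonded directly to N3, an end of the bond that gains double-bond character and the neighbour of both C1 and C4, the atoms of the breaking bond. The group stays on N3 in each product.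

The barriers are given at B3LYP-D3(BJ)/def2-SVP, in the gas phase, all of them; both members' barriers are counted from the reactant at its lowest located minimum; both kinds of energy are computed on one set of geometries, optimised at B3LYP-D3(BJ)/def2-SVP, with the harmonic frequencies from there; which barrier is the lower is said only for gaps over 1.0 kcal/mol; for the free energies every molecule counts as an ideal gas at 1 atm and 298.15 K.

The barriers in electronic energy are 25.0 kcal/mol for the 4-(trifluoromethyl)phenyl member and 29.2 kcal/mol for the pentafluorophenyl member: the two lie 4.2 kcal/mol apart, and the 4-(trifluoromethyl)phenyl member has the lower barrier.

In free energy, the 4-(trifluoromethyl)phenyl member has a barrier of 23.3 kcal/mol and the pentafluorophenyl member one of 26.9 kcal/mol; the 4-(trifluoromethyl)phenyl member's is the lower by 3.6 kcal/mol.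

Going from electronic energy to free energy, the barrier of the 4-(trifluoromethyl)phenyl member moves by -1.7 kcal/mol, that of the pentafluorophenyl member by -2.3 kcal/mol; the pentafluorophenyl member's barrier less the 4-(trifluoromethyl)phenyl member's makes a gap of +4.2 kcal/mol before the change and of +3.6 kcal/mol after, a move of 0.6 kcal/mol.

Taking the counted pairs of the class together, 90 pairs of 50 reactions, the same change of the kind of energy moves a barrier by 1.6 kcal/mol in the median and a pair's gap by 0.1 kcal/mol, sizes without sign; eight of ten gaps move by 0.2 kcal/mol or less; where the gap is called in electronic energy, in 16 pairs, the order holds in free energy in 14, turns in none and is too close to call in 2; this pair is one of those counted.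

When a further pair of the class is taken up, the gap in electronic energy carries over to free energy as it is, within 0.2 kcal/mol in eight cases of ten; against a gap's 0.1 kcal/mol, a barrier's own median move is 1.6 kcal/mol: twice as much or more; these numbers leave aside how near the harmonic treatment comes to the truth.

With 0.6 kcal/mol, the move of this pair's gap lies beyond the allowance of 0.2 kcal/mol; the 4-(trifluoromethyl)phenyl member has the lower barrier in electronic energy and in free energy alike: the order holds.

How often such an estimate holds was counted on some computed cases of the class; for further cases it may hold less often.

On the same geometries the more reliable ωB97M-V/def2-TZVP gives electronic barriers of 33.2 kcal/mol for the 4-(trifluoromethyl)phenyl member and 38.5 kcal/mol for the pentafluorophenyl member.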